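Take the bonds that have to be made and broken in `O=[N+]([O-])c1ccc([C@@H:1]2[CH:8]=[CH:5][CH2:7][CH:3]=[CH:11]2)cc1>>O=[N+]([O-])c1ccc(-[c:1]2[cH:8][cH:5][cH:7][cH:3][cH:11]2)cc1.[H][H]`. You can work them out from the labelled carbons, naming each hydrogen for the carbon it starts on: H1-H7 forms, H1-C1 breaks and C7-H7 breaks, which makes one new bond and two lost ones. The step drawn here, read from left to right, is a loss of dihydrogen from a cyclohexa-1,4-diene to an arene.

What do you have on the left? You have one molecule, built from two rings joined by a single bond. One is a six-membered carbon ring with two double bonds, C8-C5 and C3-C11. The other is a benzene ring with a nitro group para to the link between the rings.

And on the right? Now you have two molecules. One is a nitrobiphenyl, with the same nitro group para to the link, and the six-membered ring from the left is now an arene ring. The other is dihydrogen, made up of H1 and H7.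

Where do the two departing hydrogens start? H1 sits on C1, the carbon that carries the nitrophenyl ring, so C1 has one hydrogen on the left and none on the right. H7 sits on C7, a methylene carbon, so C7 has two hydrogens on the left and one on the right. You can count three bonds along the ring from C1 to C7 in either direction, which places the two carbons opposite each other. H1 and H7 begin on those opposite carbons and end bonded to each other.

What becomes of the single bonds at these two carbons? C1-C8, C1-C11, C5-C7 and C7-C3, all drawn single on the left, gain double-bond character in the arene ring on the right.

A reaction energy here is the product side's energy less the reactant side's, taken between the separate, relaxed molecules of the two sides; in this class one molecule becomes two; a single level serves throughout, B3LYP-D3(BJ)/def2-SVP in the gas phase, for geometries and harmonic frequencies too; free energies are for ideal gases at 298.15 K, each species at 1 atm. This step's reaction energy is -5.1 kcal/mol in electronic energy and -18.0 kcal/mol in free energy: a correction of -12.9 kcal/mol. The entropy term alone comes to -7.2 kcal/mol: two molecules move and turn freely where one did, and what was vibration is now free motion; the rest of the correction, -5.7 kcal/mol, is zero-point energy and thermal enthalpy. Whatever the class, over 8,144 computed steps in which one molecule becomes two, the largest with 24 non-hydrogen atoms, the corrections centre on a median of -15.1 kcal/mol, with four in five between -17.1 kcal/mol and -13.3 kcal/mol; so a step of no known class is estimated by its electronic reaction energy less 15.1 kcal/mol, with 2.0 kcal/mol as the margin. The margin is too narrow for some kinds of splitting, though, which take off about 18 kcal/mol. In this class by itself 117 steps are counted: a median correction of -13.8 kcal/mol, with four in five from -15.3 kcal/mol to -13.3 kcal/mol; the step told here stands over that range. With the class known, take 13.8 kcal/mol off a further step's electronic reaction energy to get the one in free energy, with a margin of 1.5 kcal/mol, as far as that range reaches from the median; it is the correction's spread that the margin measures: how accurate the reaction energy is at this level is another matter. For this step the count of molecules alone leads to -20.2 kcal/mol, the calculation to -18.0 kcal/mol: a gap of 2.2 kcal/mol, outside the count's margin of 2.0 kcal/mol. By the class's rule the estimate is -5.1 kcal/mol less 13.8 kcal/mol, or -18.9 kcal/mol: a gap of 0.9 kcal/mol to the computed -18.0 kcal/mol, inside that rule's margin of 1.5 kcal/mol; of the two the class's rule lands nearer; a step beyond the end of the class's range that lies nearer the median can still lie inside the class's margin, which is that range's longer side.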